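The forecaster could see the structures and the two bonds that change, but it could see no number from the calculation. Here is the drawing: `C(C[N:6](CC[C@H]([C@@H]1CCC(C)=CC1)C)C(C)C)C[CH2:8][Br:4]>>C1[N+:6](CC[C@H]([C@H]2CC=C(C)CC2)C)([CH2:8]CC1)C(C)C.[Br-:4]`. In the reactant, N6 carries an isopropyl group and two chains, and one of those chains ends in C8, which bears Br4. N6-C8 forms and C8-Br4 breaks. The product has a five-membered ring holding a positively charged nitrogen, and bromide stands apart from it. The drawing shows a displacement of bromide by an amine of the same chain, which closes a ring.

The forecaster reasoned that creating two opposite charges from a neutral molecule should be hard. The forecaster judged bromide a good leaving group and the tertiary amine a fairly strong nucleophile, and it expected both to help. The forecaster reasoned that the tether should freeze only a few rotors, so the loss of entropy should cost little. A five-membered closure should miss a straight line through nitrogen, C8 and bromine, and that bend should add cost. The isopropyl group and the long chain on nitrogen should get in the way of the attack as well. The forecaster concluded with a single figure for the barrier.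

The forecaster pictured a late, strongly polarised transition state, so it expected C8-Br4 to be heavily stretched. It reasoned that N6-C8 should be fairly short but clearly longer than in the product. The ring tether should favour a compact approach, but the groups on nitrogen should keep that bond from getting very short.

Now for the calculation. Behind geometries and energies stands a neural network potential, OrbMol v2. Numbers mean gas-phase free energy (Grimme's treatment of low modes, at 298 K and 1 atm), measured from the starting minimum, unless said otherwise.

How high is the climb? The step comes out with a barrier of 26.3 kcal/mol, and the blind forecast of 24.0 kcal/mol for the barrier lies 2.3 kcal/mol under the calculated value. The balance between the two sides is a reaction energy that comes to 5.4 kcal/mol between the minima at either end, with the products still together as an ion pair. The barrier rests on a single initial conformer.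

Next, the look of the saddle point. GFN2-xTB supplied the bond orders, of Wiberg's kind. The two changing bonds there show an N6-C8 bond order of 0.33 in the transition structure and a C8-Br4 bond order of 0.55.

The bromine side comes next, and the reactant has C8-Br4 of length 1.95 Å at the path's start. The saddle point has a C8-Br4 distance of 2.50 Å at the transition state. The forecast of 2.60 Å for C8-Br4 is 0.10 Å longer than the calculated value.

On the nitrogen side, the product has N6-C8 at 1.53 Å at the product end. The saddle point gives N6-C8 of length 2.04 Å in the transition structure, and the guess of 2.05 Å for N6-C8 is 0.01 Å longer than the calculated value. The potential approximates ωB97M-V with def2-TZVPD. The reaction energy is uphill only because nothing solvates the ions in the gas phase: in a polar solvent such a ring closure runs downhill, to the ammonium salt.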